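A: Two bonds change in `CC(C)C[S@@H+:1][Si-:8](C)C>>CC(C)C[S:1][SiH:8](C)C`: Si8-H1 forms and S1-H1 breaks.

B: Walk me through the two ends.

A: In the reactant `CC(C)C[SH+:1][Si-:8](C)C`, S1 carries a formal positive charge and holds H1, while Si8 carries a formal negative charge. In the product `CC(C)C[S:1][SiH:8](C)C`, both formal charges are gone and the former H1 is bonded to Si8. As drawn, from left to right, this step is a shift of a hydrogen from sulfur to silicon in the Lewis adduct of a silylene with a single thiol molecule, the second half of the insertion into the S-H bond, computed in the gas phase.

B: Then what is open? How high is the saddle point between those two structures? Is "the barrier" one number or several? Which kinds of energy move it, and in which direction? Does a change of level move it as well?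

A: Fix the convention for a start: unless something else is named, barriers are counted from the reactant at its lowest located minimum and given in electronic energy, in the gas phase, at ωB97M-V/def2-TZVP//B3LYP-D3(BJ)/def2-SVP. On that footing, the step has a 13.7 kcal/mol barrier above the reactant at its lowest located minimum, in electronic energy at ωB97M-V/def2-TZVP//B3LYP-D3(BJ)/def2-SVP in the gas phase.

B: That is the bare electronic energy. What happens once vibrations enter?

A: Zero-point energy is the vibrational energy that a molecule keeps even at the bottom of its potential well. With it included, the step has an 11.5 kcal/mol barrier above the reactant at its lowest located minimum, in electronic energy with zero-point energy at ωB97M-V/def2-TZVP//B3LYP-D3(BJ)/def2-SVP in the gas phase. On the level of the geometries, going from electronic energy to electronic energy with zero-point energy at B3LYP-D3(BJ)/def2-SVP in the gas phase lowers the barrier, counted from the reactant at its lowest located minimum, by 2.2 kcal/mol.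

B: And the enthalpy?

A: Here the step has an 11.4 kcal/mol barrier above the reactant at its lowest located minimum, in enthalpy at ωB97M-V/def2-TZVP//B3LYP-D3(BJ)/def2-SVP in the gas phase.

B: Now the free energy, please.

A: The calculation puts the step at a 10.9 kcal/mol barrier above the reactant at its lowest located minimum, in free energy (harmonic, 1 atm) at ωB97M-V/def2-TZVP//B3LYP-D3(BJ)/def2-SVP in the gas phase.

B: What if the low modes get their own treatment?

A: The step then has an 11.3 kcal/mol barrier above the reactant at its lowest located minimum, in free energy (low modes after Grimme, 1 atm) at ωB97M-V/def2-TZVP//B3LYP-D3(BJ)/def2-SVP in the gas phase.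

B: And with the other standard state?

A: The harmonic treatment gives a 10.9 kcal/mol barrier above the reactant at its lowest located minimum, in free energy (harmonic, 1 M) at ωB97M-V/def2-TZVP//B3LYP-D3(BJ)/def2-SVP in the gas phase. The treatment of the low modes gives an 11.3 kcal/mol barrier above the reactant at its lowest located minimum, in free energy (low modes after Grimme, 1 M) at ωB97M-V/def2-TZVP//B3LYP-D3(BJ)/def2-SVP in the gas phase.

B: Now leave the structures alone and change the method. What does each level give?

A: Keeping the structures of the saddle point and of the minima on both sides as B3LYP-D3(BJ)/def2-SVP gave them, the barrier in electronic energy above the reactant at its lowest located minimum in the gas phase is 10.5 kcal/mol at B3LYP-D3(BJ)/def2-SVP, 12.0 kcal/mol at B3LYP-D3(BJ)/6-31G(d), 10.0 kcal/mol at PBE0-D3(BJ)/def2-TZVP, 12.4 kcal/mol at ωB97X-D/def2-TZVP and 13.7 kcal/mol at ωB97M-V/def2-TZVP.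

B: How does each one stand against the level that made the geometries?

A: Take them in turn. First, in electronic energy in the gas phase, the change from B3LYP-D3(BJ)/def2-SVP to B3LYP-D3(BJ)/6-31G(d)//B3LYP-D3(BJ)/def2-SVP raises the barrier, counted from the reactant at its lowest located minimum, by 1.5 kcal/mol. Next, in electronic energy in the gas phase, the change from B3LYP-D3(BJ)/def2-SVP to ωB97X-D/def2-TZVP//B3LYP-D3(BJ)/def2-SVP raises the barrier, counted from the reactant at its lowest located minimum, by 1.9 kcal/mol. Finally, in electronic energy in the gas phase, the change from B3LYP-D3(BJ)/def2-SVP to PBE0-D3(BJ)/def2-TZVP//B3LYP-D3(BJ)/def2-SVP moves the barrier, counted from the reactant at its lowest located minimum, by 0.5 kcal/mol: the two values count as about the same.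

B: Where does the step lead, once H1 has reached Si8?

A: The step shows a -52.6 kcal/mol reaction energy between the minima at the two ends of the path, in electronic energy at B3LYP-D3(BJ)/def2-SVP in the gas phase. The path shows a -54.9 kcal/mol reaction energy between the minima at the two ends of the path, in electronic energy at ωB97M-V/def2-TZVP//B3LYP-D3(BJ)/def2-SVP in the gas phase.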